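The forecaster could see the two structures, the bonds that change, the level, the medium and the question, and it could see no number of the calculation. Worth keeping that in front of me when I reread these notes.

Partner A is `O=[C:1]=[CH:5]Cl`, which bears C1 and C5, and partner B is `[O:2]=[CH:6]C(F)(F)F`, which bears O2 and C6. Reading the drawing first: C1 carries its own oxygen and a double bond to C5, and C5 carries the chlorine. C6 carries the trifluoromethyl group and a double bond to O2. Two bonds form, C5-C6 and C1-O2, and C5-C1 and C6-O2 each drop to a single bond. The chlorine stays on C5 and the trifluoromethyl group stays on C6. The drawn product is a four-membered ring with a carbonyl oxygen outside the ring.

From these structures the forecaster reasoned that O2 should attack C1 and that C5 and C6 should close the ring later. It reasoned that the chlorine would make C1 more electrophilic and C5 less nucleophilic. The forecaster thought the trifluoromethyl group would make the carbonyl of partner B strongly electrophilic and O2 less nucleophilic. Neither partner would then be a strong nucleophile, and the forecaster expected that to raise the barrier. The forecaster pictured a zwitterion-like transition state with no solvent to stabilise its charge separation, and it expected a further cost from that. For the geometry it expected C1-O2 to be partly formed, with the oxygen attack advanced. C5-C6 should stay long and should only be starting to close. The forecaster argued that the incomplete ring closure should put the transition state early despite the advanced oxygen contact. It expected both molecules to be still largely intact.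

Now to the saddle point. The optimised structure has a single imaginary frequency of 410i cm-1. Along the path the bonds change in one stage. What the imaginary mode does with the two new bonds comes next. C5-C6 makes up 31% of the stretching of the two forming bonds in the imaginary mode, and C1-O2 makes up 69% of the stretching of the two forming bonds in the imaginary mode.

Take the carbon-carbon bond on its own. The calculation places C5-C6 at 2.16 Å at the transition state and C5-C6 at 1.54 Å at the product end of the path. The blind forecast of 2.40 Å for C5-C6 at the transition state came out 0.24 Å too long.

Then C1-O2, the other new bond. Here the optimised structure has C1-O2 at 2.00 Å and C1-O2 at 1.38 Å at the product end of the path. The blind forecast of 1.80 Å for C1-O2 at the transition state came out 0.20 Å too short.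

A note for what comes next: by bond order is meant the Wiberg bond order in the IAO basis, by charge the IAO charge, at B3LYP-D3(BJ)/def2-SVP. The two new bonds show a bond order of 0.34 for C5-C6 at the transition state and a bond order of 0.28 for C1-O2. The other pair of bonds comes with a bond order of 1.33 for C5-C1 and a bond order of 1.48 for C6-O2. In terms of progress, C5-C6 stands at 35% of its change in bond order, and C1-O2 stands at 27% of its change in bond order. By this measure, the forecaster's guess that C1-O2 would form ahead of C5-C6 does not hold. The two forming bonds have made 31% of their change in bond order on average, and the same structure has a synchronicity of 0.87 at the transition state. On where that leaves the saddle point along the path: the blind forecast that the transition state would be early holds: the transition state is early.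

Next the energy, with its convention up front: barriers are counted from the separated molecules; unless something else is named they are given in electronic energy with zero-point energy, in the gas phase, at B3LYP-D3(BJ)/def2-TZVP//B3LYP-D3(BJ)/def2-SVP. What does it cost to bend the partners into shape? The electronic distortion energy of partner A at B3LYP-D3(BJ)/def2-SVP in the gas phase, 14.1 kcal/mol, is larger than that of partner B, 6.5 kcal/mol. The contact itself brings an electronic interaction energy of -8.5 kcal/mol between the two distorted partners at the transition state at B3LYP-D3(BJ)/def2-SVP in the gas phase. The 14.1 kcal/mol of electronic energy to distort partner A, the 6.5 kcal/mol of electronic energy to distort partner B and the electronic interaction energy of -8.5 kcal/mol between them add up to the barrier of 12.1 kcal/mol in electronic energy above the separated molecules at B3LYP-D3(BJ)/def2-SVP in the gas phase.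

The frontier orbitals belong in these notes too. On those, the gap from the HOMO of partner B to the LUMO of partner A at B3LYP-D3(BJ)/def2-SVP, 6.1 eV, is larger than the gap from the HOMO of partner A to the LUMO of partner B at B3LYP-D3(BJ)/def2-SVP, 4.4 eV.

Does a continuum solvent move the barrier? Going from the gas phase to a conductor-like polarizable continuum model of acetonitrile at B3LYP-D3(BJ)/def2-SVP, in electronic energy, raises the barrier, counted from the separated molecules, by 1.4 kcal/mol. With the other model, going from the gas phase to the SMD (solvation model based on density) continuum model of acetonitrile at B3LYP-D3(BJ)/def2-SVP, in electronic energy, moves the barrier, counted from the separated molecules, by 0.7 kcal/mol, which counts as about the same. At this level, the forecaster's guess that the lack of solvent would add to this barrier does not hold.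

For the whole step there is a reaction energy in electronic energy with zero-point energy between the separate, relaxed molecules of the two sides at B3LYP-D3(BJ)/def2-TZVP//B3LYP-D3(BJ)/def2-SVP in the gas phase that comes to -31.0 kcal/mol.

The height of the barrier across the functionals remains. On the geometries optimised at B3LYP-D3(BJ)/def2-SVP, the saddle point's and those of the minima on both sides, the barrier in electronic energy with zero-point energy above the separated molecules in the gas phase comes to 13.6 kcal/mol at B3LYP-D3(BJ)/def2-SVP, 12.1 kcal/mol at PBE0-D3(BJ)/def2-SVP, 17.6 kcal/mol at ωB97M-V/def2-TZVP, 19.8 kcal/mol at ωB97X-D/def2-TZVP and 16.2 kcal/mol at B3LYP-D3(BJ)/def2-TZVP. The blind forecast of 28.0 kcal/mol for the barrier in electronic energy with zero-point energy above the separated molecules at B3LYP-D3(BJ)/def2-TZVP//B3LYP-D3(BJ)/def2-SVP in the gas phase came out 11.8 kcal/mol too high.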